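`[CH2:9]=[N+:3]=[N-:4].CC(=O)N(C)[C:6](C)=[CH2:5]`

Two reactions are compared here, and both start from diazomethane, `[CH2:9]=[N+:3]=[N-:4]`. Its partner is an alkene with a methylene end, C5, and a carbon, C6, that bears a methyl group and the group that varies. In one member that group is acetyl(methyl)amino, in `[CH2:5]=[C:6](C)N(C)C(C)=O`; in the other it is nitro, in `[CH2:5]=[C:6](C)[N+](=O)[O-]`. The varied group sits directly on a reacting atom. C9-C5 forms at the methylene end and N4-C6 forms at the carbon that carries the group, closing a ring of five atoms with N3 between N4 and C9. C5-C6 and C9-N3 each drop to a single bond.

From the structures the forecaster reasoned that diazomethane would be a nucleophilic dipole. It reasoned that such a dipole should pair best with an alkene holding a low-lying empty orbital. The forecaster expected the nitro group to pull density out of the double bond and to make C5 the electrophilic end. The acetyl(methyl)amino group was thought to push the opposite way. Its nitrogen lone pair would make C5 nucleophilic, and two nucleophilic ends would then face each other in a poor match. The forecaster concluded that the nitro member would have the lower barrier, and it guessed a definite gap between the two.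

What follows is electronic energy at ωB97M-V/def2-TZVP on geometries from B3LYP-D3(BJ)/def2-SVP in the gas phase wherever nothing else is named, with each barrier counted from the separated molecules. Concerning the two barriers, the blind forecast that the nitro member would have the lower barrier holds: the barrier in electronic energy above the separated molecules at ωB97M-V/def2-TZVP//B3LYP-D3(BJ)/def2-SVP in the gas phase for the nitro member, 9.4 kcal/mol, is lower than that for the acetyl(methyl)amino member, 17.8 kcal/mol. The blind forecast of 9.0 kcal/mol for the gap by which the nitro member would lie below the other, both barriers taken in electronic energy above the separated molecules at ωB97M-V/def2-TZVP//B3LYP-D3(BJ)/def2-SVP in the gas phase, came out 0.6 kcal/mol too large, which counts as a hit. In the calculation, the barrier in electronic energy above the separated molecules at ωB97M-V/def2-TZVP//B3LYP-D3(BJ)/def2-SVP in the gas phase of the acetyl(methyl)amino member lies 8.4 kcal/mol above that of the nitro member. Beside this pair the reader may set a second one: the barrier in electronic energy above the separated molecules at B3LYP-D3(BJ)/def2-SVP in the gas phase for the acetyl(methyl)amino member, 14.0 kcal/mol, is higher than that for the nitro member, 5.6 kcal/mol.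

Each transition state holds the five reacting atoms C9, N3, N4, C6 and C5 in a ring. The charges are IAO charges and the bond orders are of Wiberg's kind, in the IAO basis, at B3LYP-D3(BJ)/def2-SVP. The transition state is early in both members, and the two members are about the same in the mean share of their change in bond order that the two forming bonds have made and the charge on C9, all at the transition state. The change was made at C6. The bond to look at is N4-C6, set against C9-C5 at the methylene end. For the nitro member, at the transition state of the nitro member, C9-C5 is further along than N4-C6. The evenness of the two new bonds is read from the synchronicity, and here the synchronicity at the transition state of the nitro member, 0.67, is smaller than that at the transition state of the acetyl(methyl)amino member, 0.82. The computed step ends in the rings `CC(=O)N(C)[C@]1(C)CCN=N1` and `C[C@]1([N+](=O)[O-])CCN=N1`, and the reaction energy in electronic energy between the separate, relaxed molecules of the two sides at ωB97M-V/def2-TZVP//B3LYP-D3(BJ)/def2-SVP in the gas phase for the nitro member, -39.2 kcal/mol, and that for the acetyl(methyl)amino member, -38.2 kcal/mol, are about the same.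

The charges on the reacting atoms remain. The carbon bearing the group comes next: the charge on C6 at the transition state of the nitro member, 0.00 e, is more negative than that at the transition state of the acetyl(methyl)amino member, 0.06 e. For the methylene end of the alkene, the charge on C5 at the transition state of the nitro member, -0.27 e, is more positive than that at the transition state of the acetyl(methyl)amino member, -0.30 e. The nitrogen that closes onto C6 is N4, and the charge on N4 at the transition state of the nitro member, -0.06 e, is more positive than that at the transition state of the acetyl(methyl)amino member, -0.12 e. Does the charge on N4 go along with the barrier here? In this pair the lower barrier in electronic energy above the separated molecules at ωB97M-V/def2-TZVP//B3LYP-D3(BJ)/def2-SVP in the gas phase goes with the less negative charge on N4 at the transition state.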